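`CC(C)/[CH:2]=[S+:6]/[O-:9].C/[CH:5]=[CH:7]/C>>CC(C)[C@@H:2]1[S:6][O:9][C@@H:7](C)[C@@H:5]1C`

`CC(C)/[CH:2]=[S+:6]/[O-:9].CS(=O)(=O)/[CH:5]=[CH:7]/C>>CC(C)[C@H:2]1[S:6][O:9][C@H:7](C)[C@H:5]1S(C)(=O)=O`

Taken from left to right as drawn, the one reaction is a 1,3-dipolar cycloaddition of a sulfine (a thiocarbonyl oxide) to an alkene and so is the other.

A single group separates the two structures: C5 of the alkene carries a methyl group in the methyl member and a methylsulfonyl group in the methylsulfonyl member. On the left-hand side of each reaction stand two molecules. One is the sulfine, the same in both members, in which C2 bears an isopropyl group and a hydrogen and is doubly bonded to S6; S6 is positively charged and bonded to the negatively charged O9. The other is the alkene, with a double bond between C5 and C7 and a methyl group on C7. On the right-hand side of each reaction stands one neutral molecule, a ring of five atoms in the sequence C2, S6, O9, C7, C5. Two bonds form, C2-C5 and O9-C7. C2-S6 drops to a single bond, C5-C7 drops to a single bond, and the formal charges on S6 and O9 are gone. The changed group sits directly on an atom whose bonds change: on the left-hand side on the alkene carbon C5, on the right-hand side on the ring carbon C5, which holds the new bond to C2 and the single bond to C7.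

Which member has the lower, that is the more negative, reaction energy is said only for differences above 1.0 kcal/mol; at neither level is a structure relaxed again: reactants and products stand as optimised at B3LYP-D3(BJ)/def2-SVP; neither the kind of energy nor the medium changes: each number is an electronic reaction energy in the gas phase; a reaction energy is, for both members, the difference between the separate, relaxed molecules of the two sides, left-hand side subtracted from right-hand side.

At B3LYP-D3(BJ)/def2-SVP the methyl member shows a reaction energy of -43.7 kcal/mol, the methylsulfonyl member one of -49.5 kcal/mol: the methylsulfonyl member is lower in reaction energy by 5.8 kcal/mol.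

At ωB97M-V/def2-TZVP the reaction energy of the methyl member is -35.7 kcal/mol and that of the methylsulfonyl member -35.8 kcal/mol: a difference of 0.1 kcal/mol, too close to call.

The difference, the methylsulfonyl member's reaction energy less the methyl member's, is itself a reaction energy: that of a formal exchange, the methylsulfonyl member's reaction run forwards and the methyl member's run backwards.

Between B3LYP-D3(BJ)/def2-SVP and ωB97M-V/def2-TZVP the shifts in reaction energy are +8.0 kcal/mol for the methyl member, +13.7 kcal/mol for the methylsulfonyl member; the difference between the two changes by 5.7 kcal/mol, from -5.8 kcal/mol to -0.1 kcal/mol.

In this class, where 480 pairs of 376 reactions are counted, the median shift of a reaction energy is 8.2 kcal/mol in size, the median change of a difference 0.8 kcal/mol; eight in ten differences change by 1.7 kcal/mol or less; for the 374 pairs that can be ranked at B3LYP-D3(BJ)/def2-SVP, the ranking at ωB97M-V/def2-TZVP is the same in 318, reversed in 3 and too close to call in 53; that count includes this pair.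

For a pair of the class that was not counted, the difference at B3LYP-D3(BJ)/def2-SVP serves as the estimate at ωB97M-V/def2-TZVP, to within 1.7 kcal/mol eight times out of ten; in 318 of the 374 ranked pairs the lower member stays the same; for a single reaction energy the median shift is 8.2 kcal/mol, two times the difference's 0.8 kcal/mol or more; the 1.7 kcal/mol reflects how the differences scatter, not how accurate either level is.

The rule, applied to this pair, misses by 5.7 kcal/mol, outside the 1.7 kcal/mol allowed; the ranking that can be given at B3LYP-D3(BJ)/def2-SVP, with the methylsulfonyl member lower, is too close to call at ωB97M-V/def2-TZVP.

How often such an estimate holds was counted on some computed cases of the class; for further cases it may hold less often.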